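In `C/[N:1]=[CH:7]/[CH:2]=[CH:5]\[O:9][C:3](=O)C1CCCC1>>C[N:1](/[CH:7]=[CH:2]\[CH:5]=[O:9])[C:3](=O)C1CCCC1`, the bond N1-C3 has to form and the bond O9-C3 has to break. As drawn, from left to right, this step is a 1,5-shift of an acyl group from oxygen to nitrogen. C3 is the carbonyl carbon of the acyl group. That group also bears a five-membered carbon ring, which stays untouched as drawn. On the left, O9 links C3 to C5, and N1 carries a methyl group and a double bond to C7. On the right, N1 carries the methyl group, C7 and C3, and O9 is a carbonyl oxygen on C5. The atoms between the two ends change their bonding as well: C7-C2 rises to a double bond, C5-O9 rises to a double bond, N1-C7 drops to a single bond and C2-C5 drops to a single bond.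

How high does the energy stand at the saddle point between these two structures? How far does that figure move when the same geometries are treated at another level? What does a solvent continuum do to it? Where does the step end? The saddle point is one structure, yet its barrier can be quoted as several different numbers, all correct. Energies are given in electronic energy at ωB97M-V/def2-TZVP//B3LYP-D3(BJ)/def2-SVP in the gas phase, unless something else is named, and a barrier is counted from the reactant at its lowest located minimum. For the passage of the acyl group from O9 to N1, the calculation finds a barrier in electronic energy above the reactant at its lowest located minimum at ωB97M-V/def2-TZVP//B3LYP-D3(BJ)/def2-SVP in the gas phase that comes to 14.4 kcal/mol.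

The geometries now stay fixed, and only the level of the energy changes. For the same saddle point, the barrier in electronic energy above the reactant at its lowest located minimum in the gas phase, always with the saddle point and the minima on both sides as optimised at B3LYP-D3(BJ)/def2-SVP, comes to 11.8 kcal/mol at B3LYP-D3(BJ)/def2-SVP, 18.1 kcal/mol at B3LYP/6-31G(d), 14.1 kcal/mol at M06-2X/6-311+G(d,p), 15.5 kcal/mol at M06-2X/def2-TZVP and 14.4 kcal/mol at ωB97M-V/def2-TZVP. Taking the geometry's own level as reference, going from B3LYP-D3(BJ)/def2-SVP to B3LYP/6-31G(d)//B3LYP-D3(BJ)/def2-SVP, in electronic energy in the gas phase, raises the barrier, counted from the reactant at its lowest located minimum, by 6.3 kcal/mol. A second comparison runs the same way: going from B3LYP-D3(BJ)/def2-SVP to M06-2X/6-311+G(d,p)//B3LYP-D3(BJ)/def2-SVP, in electronic energy in the gas phase, raises the barrier, counted from the reactant at its lowest located minimum, by 2.3 kcal/mol. A third has the same form: going from B3LYP-D3(BJ)/def2-SVP to M06-2X/def2-TZVP//B3LYP-D3(BJ)/def2-SVP, in electronic energy in the gas phase, raises the barrier, counted from the reactant at its lowest located minimum, by 3.7 kcal/mol.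

What remains is the continuum around the molecule. Going from the gas phase to a conductor-like polarizable continuum model of acetonitrile at B3LYP-D3(BJ)/def2-SVP, in electronic energy, lowers the barrier, counted from the reactant at its lowest located minimum, by 2.1 kcal/mol. A further comparison runs alongside: going from the gas phase to the SMD (solvation model based on density) continuum model of acetonitrile at B3LYP-D3(BJ)/def2-SVP, in electronic energy, lowers the barrier, counted from the reactant at its lowest located minimum, by 2.2 kcal/mol. For the other solvent, going from the gas phase to the SMD (solvation model based on density) continuum model of toluene at B3LYP-D3(BJ)/def2-SVP, in electronic energy, lowers the barrier, counted from the reactant at its lowest located minimum, by 1.4 kcal/mol.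

The last question is where the step leads. The path shows a -8.2 kcal/mol reaction energy in electronic energy between the minima at the two ends of the path at B3LYP-D3(BJ)/def2-SVP in the gas phase. The step ends with a -5.9 kcal/mol reaction energy in electronic energy between the minima at the two ends of the path at ωB97M-V/def2-TZVP//B3LYP-D3(BJ)/def2-SVP in the gas phase.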